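Which groups sit at the reacting atoms of `COC(=O)[c:4]1c(=O)o[cH:7][cH:3][cH:1]1.CC(=O)O[CH:8]=[CH2:9]>>COC(=O)[C@@:4]12C(=O)O[C@@H:7]([CH:3]=[CH:1]1)[C@H:8](OC(C)=O)[CH2:9]2`? As drawn, from left to right, this step is a Diels-Alder reaction of a 2-pyrone with an alkene.

C4 carries the methyl ester group and is bonded to the ring carbonyl carbon and to C1. C7 carries one hydrogen and is bonded to the ring oxygen and to C3. In the alkene, C8 carries the acetoxy group and one hydrogen, and C9 is a methylene end.

Which atoms of the two molecules are joined? The pyrone ring has six atoms, and C4 and C7 stand opposite each other in it, linked by one path through C1 and C3 and by another through the carbonyl carbon and the ring oxygen. Two bonds form: C4-C9 joins the ester-bearing carbon to the methylene end, and C7-C8 joins the carbon at the ring oxygen to the acetoxy-bearing carbon.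

What becomes of the bonds between the reacting atoms? C4-C1 drops to a single bond, and C3-C7 drops to a single bond. In the alkene, C9-C8 drops to a single bond. C1-C3 rises to a double bond.

What is new in the product? A carbon ring of six atoms has closed, and the lactone unit spans it as a bridge from C4 to C7. C4 now bears four carbon neighbours and no hydrogen, and C7 bears C8 in addition to its hydrogen, the ring oxygen and C3.

Electronic energies in the gas phase, barriers from the separated molecules; both levels on geometries from B3LYP-D3(BJ)/def2-SVP. Between B3LYP/def2-SVP and B3LYP-D3(BJ)/def2-SVP this step's barrier moves by -11.1 kcal/mol: from 26.9 kcal/mol to 15.8 kcal/mol. For that change the class's median is -12.4 kcal/mol over 180 steps computed alike; eight of ten lie between -13.5 kcal/mol and -11.0 kcal/mol; this step lies inside that span. Take the barrier at B3LYP/def2-SVP of a next step computed alike and add the median of its class; the barrier at B3LYP-D3(BJ)/def2-SVP should lie within 1.4 kcal/mol of that: the sum lay that near in eight of ten or more of the steps counted. Left as it stands, this step's 26.9 kcal/mol at B3LYP/def2-SVP lies 11.1 kcal/mol from its barrier at B3LYP-D3(BJ)/def2-SVP; once the median is added the distance is 1.3 kcal/mol (the sum: 14.5 kcal/mol): within the allowance. This step is one of the 180 steps counted.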